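I read this the way I read any scheme: what goes in, what comes out, which bonds are different. The reactant end of the path holds two separate molecules. As drawn, the step is `c1ccc(CC[C:5]#[CH:6])cc1.C[S:7][OH:8]>>C[S@:7]([C:5](CCc1ccccc1)=[CH2:6])=[O:8]`. On the left stands a terminal alkyne: C5 and C6 share the triple bond, C6 carries its own hydrogen, and C5 carries a two-carbon chain that ends in a phenyl ring. The partner is small: a methyl group on S7, S7 joined to O8, and O8 bearing H8. On the right, C5 is bonded to S7, C6 has two hydrogens, one of them the former H8, and C6-C5 is a double bond. S7 keeps its methyl group and O8, and S7-O8 has gone from a single to a double bond. Two bonds form, C6-H8 and C5-S7, and one breaks, O8-H8. The step drawn here, read from left to right, is a syn addition of a sulfenic acid to an alkyne over five centres, giving the vinyl sulfoxide.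

To put numbers on this path I need two conventions. Here, barriers are counted from the complex of the two partners; unless something else is named they are given in electronic energy, in the gas phase, at B3LYP-D3(BJ)/def2-SVP. Also, bond orders are Wiberg bond orders in the IAO basis and charges are IAO charges.

The atoms to watch at the start of the stretch are H8, O8, C6, S7 and C5. In the calculation, the point at 3% of the stretch of the path in which the bonds change has an electronic energy at B3LYP-D3(BJ)/def2-SVP in the gas phase of 7.8 kcal/mol above the complex of the two partners, with 1.86 Å for C6-H8 (bond order 0.08), 2.80 Å for C5-S7 (0.07), 0.99 Å for O8-H8 (0.78).

H8 has to leave O8 and end up on C6, and S7 has to end up on C5. Where does the transition state lie? The transition state lies at 48% of the stretch of the path in which the bonds change. How far have the bond changes come there? Judged by how far the bond changes have come at the transition state, 41% on average (under 40% early, over 60% late), the transition state is central; the per cent of the stretch says where it lies on the way, which is another measure. How high does it stand? The calculation gives a 17.3 kcal/mol barrier at B3LYP-D3(BJ)/def2-SVP in the gas phase, in electronic energy, above the complex of the two partners. Beside it stands a 19.9 kcal/mol barrier at ωB97M-V/def2-TZVP//B3LYP-D3(BJ)/def2-SVP in the gas phase, in electronic energy, above the complex of the two partners.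

O8-H8 and C6-H8 share the same hydrogen. Do these two bonds change together or one after the other? Along the path O8-H8 and C6-H8 change together. How far along are they at the transition state? O8-H8 and C6-H8 are about equally far along at the transition state. Where along the stretch is each bond half changed? C6-H8 is half changed at 51% of the stretch of the path in which the bonds change, O8-H8 is half changed at 51% of that stretch, and C5-S7 is half changed at 51% of that stretch. The path runs in one stage.

Now look again at C6-H8, C5-S7 and O8-H8. Past the saddle point, the point at 99% of the stretch of the path in which the bonds change has an electronic energy at B3LYP-D3(BJ)/def2-SVP in the gas phase of 10.3 kcal/mol below the complex of the two partners, with 1.10 Å for C6-H8 (bond order 0.90), 1.99 Å for C5-S7 (0.76), 2.00 Å for O8-H8 (0.04). From the point at 99% of that stretch the energy has 5.5 kcal/mol yet to fall to the minimum at the product end of the path. The calculation puts the step at a -15.8 kcal/mol reaction energy at B3LYP-D3(BJ)/def2-SVP in the gas phase, in electronic energy, between the minima at the two ends of the path. The def2-SVP basis is too small for the bonds of oxidised sulfur. On the same geometries the more reliable ωB97M-V/def2-TZVP gives this step a reaction energy of -23.4 kcal/mol.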